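`CCC(=O)[C:5](=[CH2:2])[CH2:9][N+:7](C)(C)[O-:4]>>CCC(=O)[C:5]([CH2:2][O:4][N:7](C)C)=[CH2:9]`

`CO[C:5](=[CH2:2])[CH2:9][N+:7](C)(C)[O-:4]>>CO[C:5]([CH2:2][O:4][N:7](C)C)=[CH2:9]`

Read from left to right, both reactions drawn here are of one class: each is a [2,3]-Meisenheimer rearrangement of an allylic amine oxide.

Same in the propanoyl member and the methoxy member: a three-carbon allyl unit, C2, C5 and C9. C2 is a terminal methylene double-bonded to C5, and C9 is a methylene joined by single bonds to C5 and N7. N7 carries two methyl groups and O4; N7 is formally positive, O4 formally negative. Each reactant is an amine oxide attached at the allylic carbon C9.

The bond changes are shared as well: C2-O4 forms and C9-N7 breaks. C5-C9 rises to a double bond and C2-C5 drops to a single bond, in the same step. The oxygen stays bonded to the nitrogen, and both methyl groups stay on N7.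

The one changed group is on C5. In the propanoyl member, C5 bears the carbonyl carbon of a propanoyl group; in the methoxy member, it bears the oxygen of a methoxy group. Either way, the group stands directly on the middle atom of the allyl unit, and that atom is bonded to C2 and C9, the carbons at the forming and breaking bonds.

Each product keeps its group on C5 and has a terminal methylene at C9. It also has a neutral chain running from C2 through O4 to N7, with the two methyl groups on N7.

At 1.0 kcal/mol or less a gap counts as too close to call; for either member a barrier is the height above the reactant at its lowest located minimum; both levels use one set of geometries, optimised at B3LYP-D3(BJ)/def2-SVP; every barrier below is an electronic energy in the gas phase.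

For the propanoyl member the barrier at B3LYP-D3(BJ)/def2-SVP is 10.0 kcal/mol, for the methoxy member it is 15.0 kcal/mol; between the two lies a gap of 5.0 kcal/mol, the propanoyl member being the lower.

The propanoyl member comes to a barrier of 17.3 kcal/mol at ωB97M-V/def2-TZVP, the methoxy member to one of 27.7 kcal/mol: the propanoyl member has the lower barrier, by 10.4 kcal/mol.

With the change of level the propanoyl member's barrier moves by +7.3 kcal/mol and the methoxy member's by +12.7 kcal/mol: the gap (the methoxy member's barrier less the propanoyl member's) goes from +5.0 kcal/mol to +10.4 kcal/mol and so moves by 5.4 kcal/mol.

Over 196 counted pairs, made of 103 reactions of this class, a single barrier moves by a median of 10.5 kcal/mol, the gap of a pair by a median of 1.1 kcal/mol, signs left aside; eight of ten gaps stay within 2.6 kcal/mol; where the gap is called at B3LYP-D3(BJ)/def2-SVP, in 110 pairs, the order holds at ωB97M-V/def2-TZVP in 96, turns in none and is too close to call in 14; this pair is among those counted.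

If a further pair of this class is in question, the gap at B3LYP-D3(BJ)/def2-SVP carries over to ωB97M-V/def2-TZVP as it is, within 2.6 kcal/mol in eight cases of ten; a barrier by itself moves by 10.5 kcal/mol in the median, at least twice as far as a gap (1.1 kcal/mol); none of these numbers says how accurate either level is.

Worked on this pair: a move of 5.4 kcal/mol, beyond the allowance of 2.6 kcal/mol; the order of the two holds, with the propanoyl member the lower at B3LYP-D3(BJ)/def2-SVP as at ωB97M-V/def2-TZVP.

How often such an estimate holds was counted on some computed cases of the class; for further cases it may hold less often.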